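I start from the drawing: `CC(C)[S@@:8](=[O:5])[S:1][CH2:3]c1cccc([N+](=O)[O-])c1>>CC(C)[S:8][OH:5].O=[N+]([O-])c1cccc([CH:3]=[S:1])c1`.

On seeing the structures, the forecaster pictured O5 reaching across to take H3 from C3, with S1-S8 breaking in the same motion.

I commit to what the drawing itself gives. S8 carries O5 and an isopropyl group. S8 is bonded to S1. S1 is bonded to C3. C3 carries H3 and a benzene ring, and the ring has a nitro group meta to C3. On the right side, the former H3 sits on O5, and O5 stays on S8. Two bonds break and one forms: H3-C3 and S1-S8 break, and H3-O5 forms. C3-S1 rises to a double bond, and S8-O5 drops to a single bond.

As drawn, from left to right, this step is a syn elimination of a thiosulfinate over five centres, giving a thiocarbonyl compound and a sulfenic acid.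

Now the reasoning from the structures alone. The forecaster expected the cost to lie in bending O5 onto H3 and in breaking S1-S8 partway before C3-S1 was established. It argued that the benzylic position and the nitro group should ease the loss of H3 from C3. It reasoned that the isopropyl group should make O5 a slightly better acceptor of H3. The forecaster thought the new carbon-sulfur double bond would be a weak one. A weak new bond should make the step uphill, and the transition state should then sit near the middle. H3 would be shared between C3 and O5 there. H3-C3 would be stretched past its normal length, and H3-O5 would still be incomplete. It reasoned its way to one figure for the barrier and one length each for H3-C3 and H3-O5.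

Now the calculation, and the saddle point. It has a single imaginary frequency of 1344i cm-1. I want to know what moves in that mode. Of the stretching of the three forming and breaking bonds in the imaginary mode, H3-C3 makes up 52%. Of the stretching of the three forming and breaking bonds in the imaginary mode, H3-O5 makes up 48%. Of the stretching of the three forming and breaking bonds in the imaginary mode, S1-S8 makes up 0%.

I take H3-C3. The optimised structure has an H3-C3 distance of 1.10 Å at the reactant end of the path and an H3-C3 distance of 1.38 Å at the transition state. The forecast of 1.38 Å for H3-C3 was exactly right, which counts as a hit.

Then H3-O5. Computed, this bond has an H3-O5 distance of 0.98 Å at the product end of the path and an H3-O5 distance of 1.23 Å at the transition state. The forecast of 1.22 Å for H3-O5 was 0.01 Å too short, which counts as a hit.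

Then S1-S8. Here I find an S1-S8 distance of 2.22 Å at the reactant end of the path and an S1-S8 distance of 2.53 Å at the transition state.

Lengths alone will not do, so I need a measure for the bonds. By bond order is meant the Wiberg bond order in the IAO basis, by charge the IAO charge, at B3LYP-D3(BJ)/def2-SVP. The saddle point has H3-O5 with a bond order of 0.45 at the transition state, H3-C3 with a bond order of 0.43 and S1-S8 with a bond order of 0.47. On the sulfur side I note C3-S1 with a bond order of 1.30. In terms of progress, H3-O5 stands at 54% of its change in bond order, H3-C3 stands at 56% of its change in bond order and S1-S8 stands at 48% of its change in bond order. The three forming and breaking bonds have made 52% of their change in bond order on average, and I note a synchronicity of 0.95 at the transition state. The blind forecast that the transition state would be central holds: the transition state is central.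

For the hydrogen, at the transition state, H3-C3 and H3-O5 are about equally far along. Along the path H3-C3 and H3-O5 change together, and along the path the bonds change in one stage.

Next I look at the atoms. H3 is the atom in transit, and it carries a charge of 0.16 e on H3 at the reactant end of the path and a charge of 0.25 e on H3 at the transition state. O5 receives it, with a charge of -0.81 e on O5 at the reactant end of the path and a charge of -0.65 e on O5 at the transition state. S8 has a charge of 0.92 e on S8 at the reactant end of the path and a charge of 0.69 e on S8 at the transition state.

Now I turn to energy. Here the level is ωB97M-V/def2-TZVP//B3LYP-D3(BJ)/def2-SVP in the gas phase, energies are told in electronic energy and a barrier is measured from the minimum at the reactant end of the path, save where something else is named. The whole step comes with a reaction energy that comes to 15.8 kcal/mol in electronic energy between the minima at the two ends of the path at ωB97M-V/def2-TZVP//B3LYP-D3(BJ)/def2-SVP in the gas phase.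

I check two changes of surroundings. Going from the gas phase to the SMD (solvation model based on density) continuum model of acetonitrile at B3LYP-D3(BJ)/def2-SVP, in electronic energy, moves the barrier, counted from the minimum at the reactant end of the path, by 0.3 kcal/mol: the two values count as about the same. Going from the gas phase to the SMD (solvation model based on density) continuum model of toluene at B3LYP-D3(BJ)/def2-SVP, in electronic energy, moves the barrier, counted from the minimum at the reactant end of the path, by 0.1 kcal/mol: the two values count as about the same.

One question remains: how high is the barrier itself? Level after level on the same structures (the saddle point and the minima on both sides, from B3LYP-D3(BJ)/def2-SVP), the barrier in electronic energy above the minimum at the reactant end of the path in the gas phase reads 14.4 kcal/mol at B3LYP-D3(BJ)/def2-SVP, 19.0 kcal/mol at M06-2X/6-31G(d), 21.8 kcal/mol at M06-2X/def2-TZVP, 24.0 kcal/mol at ωB97X-D/def2-TZVP and 24.0 kcal/mol at ωB97M-V/def2-TZVP. The blind forecast of 29.0 kcal/mol for the barrier in electronic energy above the minimum at the reactant end of the path at ωB97M-V/def2-TZVP//B3LYP-D3(BJ)/def2-SVP in the gas phase was 5.0 kcal/mol too high.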